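Start with the drawing: `CS(=O)(=O)[N:5]=[N+:6]=[N-:3].c1cncc([C:4]#[CH:1])c1>>CS(=O)(=O)[n:5]1[n:6][n:3][c:4](-c2cccnc2)[cH:1]1`. What sits on the reacting atoms? N5 carries the methanesulfonyl group, and N3 is the bare end of the azide. C4 carries the pyridine ring, and C1 is the alkyne end with its hydrogen. Two bonds must form, N5-C1 and N3-C4. The product holds a five-membered ring. The step drawn here, read from left to right, is a 1,3-dipolar cycloaddition of an azide to an alkyne.

So how high is the barrier of this step? And when you say "the barrier", which kind of energy do you mean, and counted from where? Keep in mind that we are talking about one saddle point throughout; only the way of counting changes.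

Let us fix a convention. What follows is electronic energy at ωB97M-V/def2-TZVP on geometries from B3LYP-D3(BJ)/def2-SVP in the gas phase, with each barrier counted from the separated molecules, wherever nothing else is named. The calculation assigns this step a 20.9 kcal/mol barrier in electronic energy above the separated molecules at ωB97M-V/def2-TZVP//B3LYP-D3(BJ)/def2-SVP in the gas phase.

Now walk through the kinds of energy, one at a time. What happens with the zero-point energy included? Next comes a 21.6 kcal/mol barrier in electronic energy with zero-point energy above the separated molecules at ωB97M-V/def2-TZVP//B3LYP-D3(BJ)/def2-SVP in the gas phase.

What is an enthalpy of activation? It is the heat taken up at constant pressure in going from the starting molecules to the saddle point. For this step you find a 21.3 kcal/mol barrier in enthalpy above the separated molecules at ωB97M-V/def2-TZVP//B3LYP-D3(BJ)/def2-SVP in the gas phase.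

Free energy is the next stop, and here the step has a 33.8 kcal/mol barrier in free energy (harmonic, 1 atm) above the separated molecules at ωB97M-V/def2-TZVP//B3LYP-D3(BJ)/def2-SVP in the gas phase. Change the treatment of the low modes and you arrive at a 35.1 kcal/mol barrier in free energy (low modes after Grimme, 1 atm) above the separated molecules at ωB97M-V/def2-TZVP//B3LYP-D3(BJ)/def2-SVP in the gas phase.

The standard state is the last choice. With the harmonic treatment you get a 31.9 kcal/mol barrier in free energy (harmonic, 1 M) above the separated molecules at ωB97M-V/def2-TZVP//B3LYP-D3(BJ)/def2-SVP in the gas phase. With the Grimme treatment you get a 33.2 kcal/mol barrier in free energy (low modes after Grimme, 1 M) above the separated molecules at ωB97M-V/def2-TZVP//B3LYP-D3(BJ)/def2-SVP in the gas phase.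

And the starting point of the count? Up to now the zero has been the separated molecules, but the two partners also form a complex at the reactant end of the path. Take that complex as your zero, and the step has a 25.1 kcal/mol barrier in electronic energy above the complex of the two partners at ωB97M-V/def2-TZVP//B3LYP-D3(BJ)/def2-SVP in the gas phase. Its free-energy counterpart is a 27.6 kcal/mol barrier in free energy (harmonic, 1 atm) above the complex of the two partners at ωB97M-V/def2-TZVP//B3LYP-D3(BJ)/def2-SVP in the gas phase.

How far apart do the two zeros lie? Counted from the complex of the two partners the barrier in electronic energy at B3LYP-D3(BJ)/def2-SVP in the gas phase is 7.3 kcal/mol higher than counted from the separated molecules. The depth of the complex is no sharp number here: in a double-zeta basis close partners borrow each other's basis functions, and that lowers both the complex and the transition state by a few kcal/mol against the separated molecules.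

Where does the step lead? The path shows a -60.5 kcal/mol reaction energy in electronic energy between the minima at the two ends of the path at B3LYP-D3(BJ)/def2-SVP in the gas phase. The step has a -61.8 kcal/mol reaction energy in electronic energy between the minima at the two ends of the path at ωB97M-V/def2-TZVP//B3LYP-D3(BJ)/def2-SVP in the gas phase.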